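`CO[Si](OC)(OC)[C:8](=[CH2:1])[CH2:3][Se@@:5](C)=[O:6]`

Look at what sits on the reacting atoms: a trimethoxysilyl group on C8 and a methyl group on Se5. You have the whole step in front of you: `CO[Si](OC)(OC)[C:8](=[CH2:1])[CH2:3][Se@@:5](C)=[O:6]>>CO[Si](OC)(OC)[C:8]([CH2:1][O:6][Se:5]C)=[CH2:3]`. The step drawn here, read from left to right, is a [2,3]-sigmatropic rearrangement of an allylic sulfoxide or selenoxide (the Mislow-Evans type).

What is the reactant? It is a selenoxide: Se5 carries the methyl group, a double bond to O6 and a single bond to C3, and the drawing marks a configuration at Se5. C3 is a methylene group joined to C8, and C8 bears the trimethoxysilyl group and a double bond to the methylene end C1. What is the product? It is an alkene in which C8 bears the trimethoxysilyl group, a double bond to the methylene end C3 and a single bond to C1. C1 carries O6, and O6 is bonded to Se5 with its methyl group; the product's drawing marks no configuration at Se5. Which bonds are new, and which are gone? C1-O6 forms, and C3-Se5 breaks. C8-C3 rises to a double bond, C1-C8 drops to a single bond, and Se5-O6 drops to a single bond. You can count five atoms in the ring of the transition state: C1, C8, C3, Se5 and O6.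

The geometries come from B3LYP-D3(BJ)/def2-SVP and stay the same at both levels; a reaction energy is the difference between the reactant and the product, each at its lowest located minimum; the energies are electronic, in the gas phase. This step's reaction energy reads -15.5 kcal/mol at B3LYP-D3(BJ)/def2-SVP and -9.8 kcal/mol at B3LYP-D3(BJ)/def2-TZVP: the reaction energy shifts by +5.7 kcal/mol. Among the 139 steps counted for this class, the shift has its median at +11.6 kcal/mol; +6.5 kcal/mol to +13.0 kcal/mol holds eight of ten; this step, one of those counted, lies under that span. On a further step of the class, the estimate of the reaction energy at B3LYP-D3(BJ)/def2-TZVP is the value at B3LYP-D3(BJ)/def2-SVP plus 11.6 kcal/mol, allowing 5.1 kcal/mol (how far that span reaches from its median); what the margin covers is the shift's spread among the counted steps, not the error of either level. For this step the rule yields -15.5 kcal/mol plus 11.6 kcal/mol, that is -3.9 kcal/mol; the value computed at B3LYP-D3(BJ)/def2-TZVP is -9.8 kcal/mol; the difference, 5.9 kcal/mol, is outside the margin.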